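`CC[C:5]#[N+:3][N-:6]C.[CH:8]#[CH:2]`

What happens when the ethyl-bearing chain in this reaction meets acetylene, and how high is the barrier?

Start with what sits on the reacting atoms. The chain has three atoms in a row: C5, N3 and N6. C5 is the carbon end, and it carries an ethyl group. N6 is the nitrogen end, and it carries a methyl group. N3 stands in the middle and carries no group at all. The other partner has two carbons, C8 and C2, and each of them carries one hydrogen. Here is the reaction as drawn: `CC[C:5]#[N+:3][N-:6]C.[CH:8]#[CH:2]>>CC[c:5]1[n:3][n:6](C)[cH:2][cH:8]1`.

Now read the left side closely. C5 and N3 are joined by a triple bond, and N3 and N6 by a single bond, with a formal plus charge on N3 and a formal minus charge on N6. C8 and C2 are joined by a triple bond as well.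

Then look at the right side. C5 is bonded to C8, and N6 is bonded to C2, so each end of the chain has gained a bond to one carbon of the acetylene. Two bonds form, C5-C8 and N6-C2. C8 and C2 carry the same group, a hydrogen, so either of them can end up on C5 and the product is the same. The product, `CCc1ccn(C)n1`, has a five-membered ring with two neighbouring nitrogen atoms, and as drawn it carries no formal charges. Every atom on the left is found again on the right: the ethyl group stays on its ring carbon, the methyl group stays on its nitrogen, and each of the two hydrogens stays on its carbon.

That leaves the height of the saddle point between the two partners and this ring.

Energies are electronic, at B3LYP-D3(BJ)/def2-SVP; the barrier is counted from the complex of the two partners; each number in a solvent rests on single points at the gas-phase geometries and is set against the gas phase; 0.5 kcal/mol or less counts as about the same.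

The calculation gives the addition of acetylene to the chain a barrier of 10.3 kcal/mol in the gas phase.

With the conductor-like model, acetonitrile lowers the barrier by 0.4 kcal/mol; toluene lowers it by 0.2 kcal/mol: both count as about the same as in the gas phase.

With SMD, acetonitrile lowers the barrier by 1.1 kcal/mol; toluene lowers it by 0.5 kcal/mol: the second counts as about the same as in the gas phase.

The two continuum models part most for acetonitrile: SMD gives a barrier 0.7 kcal/mol lower than the conductor-like model.

The charges are IAO charges.

The labelled atoms are C5, N3 and N6 of the chain and C8 and C2 of the acetylene; C5-C8 and N6-C2 form, and C5-N3 and C8-C2 go down in bond order.

At the transition state the labelled atoms bear 0.14 e less charge, signs aside, than at the reactant end of the path.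

Take 100 steps computed alike whose labelled atoms bear over 0.10 e less charge, signs aside, at the transition state: acetonitrile in the conductor-like model lowers the barrier in 31 of them, leaves it about the same in 37 and raises it in 32; this step is among the 37 with about the same barrier; in SMD acetonitrile lowers this step's barrier.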